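`C/[CH:2]=[S+:3]/[O-:6].C=CC(=O)[CH:8]=[CH2:1]>>C=CC(=O)[C@@H:8]1[O:6][S:3][C@@H:2](C)[CH2:1]1`

`C/[CH:2]=[S+:3]/[O-:6].O=C(C1CC1)[CH:8]=[CH2:1]>>C[C@H:2]1[S:3][O:6][C@H:8](C(=O)C2CC2)[CH2:1]1`

The two reactions drawn here belong to one class: read from left to right, each is a 1,3-dipolar cycloaddition of a sulfine (a thiocarbonyl oxide) to an alkene.

In both reactions the same sulfine adds across the terminal double bond of a ketone. The sulfine carries a methyl group on C2, which is doubly bonded to S3, and S3 bears O6; as drawn, S3 has a formal positive charge and O6 a formal negative one. In each ketone, C8 is the alkene carbon attached to the carbonyl group, and C1 is the terminal methylene carbon. Two bonds form, C2-C1 and O6-C8. C2-S3 drops to a single bond, and so does C1-C8; no bond breaks as drawn. The one group that is changed is the second substituent on the carbonyl carbon: a vinyl group in the vinyl member and a cyclopropyl ring in the cyclopropyl member. It stands neither on a reacting atom nor next to one: the carbonyl carbon lies between it and C8. Each product is a neutral five-membered ring of C2, S3, O6, C8 and C1, with the methyl group on C2 and the acyl group on C8. The product of the vinyl member keeps its second double bond, and that of the cyclopropyl member keeps its three-membered ring.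

Which barrier is the lower is said only for gaps over 1.0 kcal/mol; the geometries come from B3LYP-D3(BJ)/def2-SVP for both levels; the two barriers have one kind of zero: the separated molecules; the kind of energy and the medium stay the same throughout: electronic energy, in the gas phase. At B3LYP-D3(BJ)/def2-SVP the barrier is 2.7 kcal/mol for the vinyl member and 4.2 kcal/mol for the cyclopropyl member: the two lie 1.5 kcal/mol apart, and the vinyl member has the lower barrier. At B3LYP-D3(BJ)/def2-TZVP one finds a barrier of 10.7 kcal/mol for the vinyl member and of 12.4 kcal/mol for the cyclopropyl member: the vinyl member has the lower one, by 1.7 kcal/mol. Set against B3LYP-D3(BJ)/def2-SVP, B3LYP-D3(BJ)/def2-TZVP moves the vinyl member's barrier by +8.0 kcal/mol and the cyclopropyl member's by +8.2 kcal/mol; taken as the cyclopropyl member's barrier less the vinyl member's, the gap is +1.5 kcal/mol at B3LYP-D3(BJ)/def2-SVP and +1.7 kcal/mol at B3LYP-D3(BJ)/def2-TZVP, a move of 0.2 kcal/mol. Among 436 counted pairs that 356 reactions of the class form, the same change of level moves a barrier by 9.1 kcal/mol in the median and a pair's gap by 0.9 kcal/mol, sizes without sign; eight of ten gaps move by 1.5 kcal/mol or less; 297 of the pairs have a gap that is called at B3LYP-D3(BJ)/def2-SVP: at B3LYP-D3(BJ)/def2-TZVP the order is kept in 243 of these, turned round in none and too close to call in 54; the count holds this pair too. For a further pair of this class, the estimate of the gap at B3LYP-D3(BJ)/def2-TZVP is the gap at B3LYP-D3(BJ)/def2-SVP, to within 1.5 kcal/mol in eight cases of ten; the barriers themselves move at least twice as far: 9.1 kcal/mol in the median against 0.9 kcal/mol; these numbers leave aside how near either level comes to the truth. Worked on this pair: a move of 0.2 kcal/mol, within the 1.5 kcal/mol that eight of ten keep; the vinyl member has the lower barrier at B3LYP-D3(BJ)/def2-SVP and at B3LYP-D3(BJ)/def2-TZVP alike: the order holds.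

How often such an estimate holds was counted on some computed cases of the class; for further cases it may hold less often.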